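`CC[C:2](=[CH2:9])[CH:7]=[O:6].C1C[CH:1]=[CH:4]1`

The bonds change in a ring of six atoms, C9, C2, C7, O6, C1 and C4, and the transition state is exo. Four of these atoms come from `[CH2:9]=[C:2]([CH:7]=[O:6])CC`, where the methylene end C9 is joined through C2 and C7 to the aldehyde oxygen O6; the other two are the alkene carbons of `[CH:1]1=[CH:4]CC1`. C9-C4 forms and O6-C1 forms. C9-C2 drops to a single bond, C7-O6 drops to a single bond, C4-C1 drops to a single bond, and C2-C7 rises to a double bond. The product `CCC1=CO[C@H]2CC[C@H]2C1` carries the new oxygen-containing ring fused to the four-membered ring. How high is the saddle point of this step, and how does the answer depend on the kind of energy and on the starting point of the count?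

As a convention, energies are given in electronic energy at ωB97M-V/def2-TZVP//B3LYP-D3(BJ)/def2-SVP in the gas phase, unless something else is named, and a barrier is counted from the separated molecules. The computed saddle point has a barrier in electronic energy above the separated molecules at ωB97M-V/def2-TZVP//B3LYP-D3(BJ)/def2-SVP in the gas phase that comes to 23.9 kcal/mol. The vibrational terms enter next, one kind of energy at a time. With zero-point energy the calculation finds a barrier in electronic energy with zero-point energy above the separated molecules at ωB97M-V/def2-TZVP//B3LYP-D3(BJ)/def2-SVP in the gas phase that comes to 25.6 kcal/mol. The thermal terms lead to a barrier in enthalpy above the separated molecules at ωB97M-V/def2-TZVP//B3LYP-D3(BJ)/def2-SVP in the gas phase that comes to 24.8 kcal/mol. Then comes the free energy, computed as a barrier in free energy (harmonic, 1 atm) above the separated molecules at ωB97M-V/def2-TZVP//B3LYP-D3(BJ)/def2-SVP in the gas phase that comes to 37.9 kcal/mol. In the treatment of low modes after Grimme, the entropy of each vibration lies between that of a harmonic oscillator and that of a free rotor, closer to the rotor the softer the vibration is, while zero-point energy and enthalpy stay harmonic. This treatment yields a barrier in free energy (low modes after Grimme, 1 atm) above the separated molecules at ωB97M-V/def2-TZVP//B3LYP-D3(BJ)/def2-SVP in the gas phase that comes to 38.3 kcal/mol. The change of standard state leaves a barrier in free energy (low modes after Grimme, 1 M) above the separated molecules at ωB97M-V/def2-TZVP//B3LYP-D3(BJ)/def2-SVP in the gas phase that comes to 36.4 kcal/mol.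

The second choice is the zero. The two partners form a complex, which is a starting point of its own. From it the same saddle point shows a barrier in electronic energy above the complex of the two partners at ωB97M-V/def2-TZVP//B3LYP-D3(BJ)/def2-SVP in the gas phase that comes to 24.4 kcal/mol. With the same zero the model arrives at a barrier in free energy (low modes after Grimme, 1 atm) above the complex of the two partners at ωB97M-V/def2-TZVP//B3LYP-D3(BJ)/def2-SVP in the gas phase that comes to 27.8 kcal/mol.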